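In `N#CC[N:6]=[N+:1]=[N-:8].CC(=O)N(C)[CH:4]=[CH2:7]>>CC(=O)N(C)[C@@H:4]1[N:6](CC#N)[N:1]=[N:8][CH2:7]1`, which bonds have to be made and broken, and what is each molecule?

Two bonds have to be made, N6-C4 and N8-C7, and none breaks outright. As drawn, from left to right, this step is a 1,3-dipolar cycloaddition of an azide to an alkene. Take the left side. The azide `N#CC[N:6]=[N+:1]=[N-:8]` is a chain of three nitrogens, N6, N1 and N8, with a formal plus charge on N1 and a formal minus charge on N8; N6 carries a cyanomethyl group. The alkene `[CH2:7]=[CH:4]N(C)C(C)=O` has its double bond between C4 and C7. C4 carries one hydrogen and an amide nitrogen, which also bears a methyl group and an acetyl group; C7 is a methylene end. On the right stands one molecule, the triazoline `CC(=O)N(C)[C@H:4]1[CH2:7][N:8]=[N:1][N:6]1CC#N`, a ring of five atoms. N6-N1 drops to a single bond, and C4-C7 drops to a single bond. N1 and N8 share the ring's double bond, and the product has no formal charges. N6 now has three neighbours: N1, C4 and the cyanomethyl carbon. C4 is drawn with a defined configuration, and it is the ring atom that holds the amide nitrogen.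

The geometries come from B3LYP-D3(BJ)/def2-SVP and stay the same at both levels; each reaction energy is taken between the separate, relaxed molecules of the two sides; the energies are electronic, in the gas phase. The reaction energy of this step is -22.3 kcal/mol at B3LYP/def2-SVP, -32.2 kcal/mol at B3LYP-D3(BJ)/def2-SVP: a shift of -9.9 kcal/mol. Within the class, over 636 counted steps, the median shift is -7.5 kcal/mol, with eight of ten between -9.2 kcal/mol and -6.0 kcal/mol; this step, one of those counted, lies under that span. Given a further step of the class, the estimate of the reaction energy at B3LYP-D3(BJ)/def2-SVP is the value at B3LYP/def2-SVP less 7.5 kcal/mol, give or take 1.7 kcal/mol (how far the span above reaches from its median); that margin is on the change of level alone. Applied to this step, the rule turns -22.3 kcal/mol into -29.8 kcal/mol (less 7.5 kcal/mol); at B3LYP-D3(BJ)/def2-SVP the calculation gives -32.2 kcal/mol; 2.4 kcal/mol apart, outside the margin.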